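How far along its path does the saddle point of this step lie, `CO[c:8]1c(=O)o[cH:9][cH:3][cH:1]1.FC(F)(F)[C:6]#[CH:2]>>CO[C@@:8]12C(=O)O[C@@H:9]([CH:3]=[CH:1]1)[C:6](C(F)(F)F)=[CH:2]2`, and does it go with the other steps of its kind?

Start with the bonds. Two have to be made, C8-C2 and C9-C6, and none has to be broken as drawn. The step drawn here, read from left to right, is a Diels-Alder reaction of a 2-pyrone with an alkyne.

Now take the pyrone, `CO[c:8]1c(=O)o[cH:9][cH:3][cH:1]1`, atom by atom. It is a six-membered ring of five carbons and one oxygen. Going round it, C8 is bonded to C1, C1 to C3, C3 to C9, and C9 to the ring oxygen. That oxygen is bonded to the carbonyl carbon, and the carbonyl carbon closes the ring back to C8. As drawn, the ring's two carbon-carbon double bonds are C8-C1 and C3-C9, and C8 and C9 are the two ends of the chain C8, C1, C3, C9.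

What do the reacting atoms carry? C8 carries a methoxy group and has the carbonyl carbon as its neighbour in the ring. C9 carries a hydrogen and has the ring oxygen as its neighbour. C1 and C3 each carry a hydrogen.

The alkyne is `FC(F)(F)[C:6]#[CH:2]`. Its triple bond is C2-C6. C6 carries the trifluoromethyl group, and C2 carries a hydrogen.

The new bonds therefore pair the atoms in a definite way. C8, with its methoxy group, is joined to C2, with its hydrogen. C9, with its hydrogen, is joined to C6, with its trifluoromethyl group.

That leads to the product, `CO[C@@:8]12C(=O)O[C@@H:9]([CH:3]=[CH:1]1)[C:6](C(F)(F)F)=[CH:2]2`. In the same step C8-C1 drops to a single bond, C3-C9 drops to a single bond, and C1-C3 rises to a double bond. C2-C6 goes from a triple bond to a double bond. C8 and C9 are now linked by three bridges of two atoms each: C1 and C3, C2 and C6, and the carbonyl carbon with the ring oxygen. The methoxy group stays on C8 and the trifluoromethyl group stays on C6. The carbonyl carbon keeps its double bond to oxygen, and the ring oxygen keeps its bond to C9.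

Energies are electronic, at B3LYP-D3(BJ)/def2-SVP in the gas phase, counted from the complex of the two partners; how far a bond has come means the share made of its change in Wiberg bond order between the path's two ends. 19.4 kcal/mol up to the saddle point, -34.0 kcal/mol from end to end of the path. The saddle point has C8-C2 at 2.38 Å (bond order 0.25) and C9-C6 at 2.14 Å (bond order 0.35). There the two forming bonds have come 31% of their way on the mean; in its class, 375 steps computed alike, the median is 33% and eight of ten lie between 31% and 34%: this step lies at the lower edge of that span, within a point of its end. Cut in two at their median reaction energy, -32.2 kcal/mol, these steps part so: the more downhill half has its saddle points at a median of 32%, the other half at 34%: in this class the bonds have come less far at the saddle points of the more downhill steps; this step is of the more downhill half. Three classes computed alike, in the order of their median reaction energies, each with that median and with the median of how far the bonds have come at its saddle points: a gas-phase four-centre addition of a single alcohol molecule across the two carbons of a ketene, 30 steps: -38.7 kcal/mol, 46%; this step's class, 375 steps: -32.2 kcal/mol, 33%; a Cope rearrangement, 509 steps: -2.0 kcal/mol, 49%. Within 2 points of the median of this step's class: there lie eight of ten or more of its steps, and so much a next step of the class has to allow for; less far the more downhill that next step is.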